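`Cl/[CH:6]=[CH:2]/[CH:1]=[CH2:9].O=C/[CH:7]=[CH:8]/Cl`

The forecaster thought first of a cycloaddition in which a four-carbon diene meets an alkene that carries an aldehyde group. As drawn, the diene chain runs C9, C1, C2, C6, with chlorine on the terminal C6. The alkene is C7 and C8, with the aldehyde group on C7 and chlorine on C8. The whole change reads `Cl/[CH:6]=[CH:2]/[CH:1]=[CH2:9].O=C/[CH:7]=[CH:8]/Cl>>O=C[C@@H:7]1[C@H:6](Cl)[CH:2]=[CH:1][CH2:9][C@H:8]1Cl`. Two bonds form, C9-C8 and C6-C7, and the product `O=C[C@@H]1[C@H](Cl)C=CC[C@H]1Cl` holds a ring of six carbon atoms.

The forecaster reasoned that the aldehyde group would bring down the empty orbital of the alkene and so quicken the reaction. It reasoned that C8 would be the natural site of nucleophilic attack, being the carbon beta to the aldehyde. C9 was thought to be the open end of the diene, so the contact of C9 with C8 was expected to be the shorter of the two at the saddle point. The contact of C6 with C7 joins two substituted carbons and was expected to be the longer one. The forecaster argued that chlorine on both molecules would make the barrier somewhat greater than in the parent pair. It reasoned that bringing two molecules together in the gas phase would add an entropic cost to the free energy. The forecaster pictured both new bonds as still long against their final lengths, and its guess for the transition state was early.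

Now the calculation, and to begin with the names: partner A is `[CH2:9]=[CH:1]/[CH:2]=[CH:6]/Cl`, which bears C1, C2, C6 and C9, and partner B is `O=C/[CH:7]=[CH:8]/Cl`, which bears C7 and C8. At the saddle point the reacting atoms form a ring of six atoms, in the endo arrangement, with the aldehyde's carbonyl group s-cis to the C7-C8 double bond. The optimised structure has a C9-C8 distance of 2.05 Å at the transition state. The forecast of 2.15 Å for C9-C8 is 0.10 Å longer than the calculated value and counts as a hit. In the same structure the second contact appears as a C6-C7 distance of 2.51 Å. On this separation, the forecast of 2.45 Å for C6-C7 is 0.06 Å shorter than the calculated value and counts as a hit. For reference, the path closes with a C9-C8 distance of 1.53 Å at the product end of the path and a C6-C7 distance of 1.54 Å. The vibration that carries the system over the saddle point has a single imaginary frequency of 468i cm-1, and within it C9-C8 makes up 82% of the stretching of the two forming bonds in the imaginary mode.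

How far have the bonds come at this point? A convention is needed here: charges are IAO charges and bond orders are Wiberg bond orders in the IAO basis, at B3LYP-D3(BJ)/def2-SVP. By that count C9-C8 has made 47% of its change in bond order at the transition state, while C6-C7 has made 22% of its change in bond order. On average the two forming bonds stand at 34% of their change in bond order. Concerning the place of the saddle point on the path, the blind forecast that the transition state would be early holds: the transition state is early. The electron count of the two molecules has also shifted, since partner A has given up 0.15 e of charge at the transition state. The frontier orbitals of the separate molecules point the same way: the gap from the HOMO of partner B to the LUMO of partner A at B3LYP-D3(BJ)/def2-SVP, 6.1 eV, is larger than the gap from the HOMO of partner A to the LUMO of partner B at B3LYP-D3(BJ)/def2-SVP, 4.2 eV.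

What remains is the height of the saddle point. The convention for the energies comes before them: barriers are counted from the separated molecules; unless something else is named they are given in free energy (harmonic, 1 atm), in the gas phase, at ωB97X-D/def2-TZVP//B3LYP-D3(BJ)/def2-SVP. The electronic part can be taken apart into the cost of bending each molecule and the energy returned when the bent molecules meet. The 19.0 kcal/mol of electronic energy to distort partner A, the 13.7 kcal/mol of electronic energy to distort partner B and the electronic interaction energy of -22.9 kcal/mol between them add up to the barrier of 9.8 kcal/mol in electronic energy above the separated molecules at B3LYP-D3(BJ)/def2-SVP in the gas phase. The free-energy quantity comes next, and the calculation finds a barrier of 34.7 kcal/mol in free energy (harmonic, 1 atm) above the separated molecules at ωB97X-D/def2-TZVP//B3LYP-D3(BJ)/def2-SVP in the gas phase. The blind forecast of 28.0 kcal/mol for the barrier in free energy (harmonic, 1 atm) above the separated molecules at ωB97X-D/def2-TZVP//B3LYP-D3(BJ)/def2-SVP in the gas phase lies 6.7 kcal/mol under the calculated value.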